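`C[C:5](C[C@@H:9](O)[C:7](=O)O)=[O:6]`

Which bonds have to be made and broken among C5, O6, C7 and C9? The step as drawn: `C[C:5](C[C@@H:9](O)[C:7](=O)O)=[O:6]>>C[C@@:5]1([O:6][C:7](=O)O)C[C@H:9]1O`. The steps of one class all share one pattern of changing bonds between the same elements; in this step a carbon-carbon bond forms, a carbon-oxygen bond forms, a carbon-carbon bond breaks and a carbon-oxygen double bond becomes a single bond; the members are steps that start from one molecule, taken from two public data sets and computed anew. Membership goes by the changing bonds and by which of them share an atom, not by what else the molecule bears; the largest member has 10 non-hydrogen atoms.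

The reactant is an open-chain hydroxy keto acid. C5 is the ketone carbon: it bears a methyl group, a double bond to O6 and a methylene group that links it to C9. C9 is a stereocentre carrying a hydrogen, a hydroxyl group and the carboxylic acid carbon C7, and C7 has its own carbonyl oxygen and a hydroxyl group. Now the changes, by label: C9-C5 forms, C7-O6 forms, C9-C7 breaks, and C5-O6 drops to a single bond. At the saddle point C5, O6, C7 and C9 form a ring of four atoms. New in the product is a cyclopropane made of C5, C9 and the methylene carbon. C5 is now a stereocentre bearing the methyl group and O6, and O6 links it to C7. C7 is bonded to three oxygens and to no carbon, which makes the group a monoester of carbonic acid. C9 bears its hydroxyl group and its hydrogen, with a ring bond to C5 in place of its bond to C7.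

On geometries from B3LYP-D3(BJ)/def2-SVP throughout: electronic energies in the gas phase, with barriers from the minimum at the reactant end of the path. 86.9 kcal/mol at B3LYP/def2-SVP, 86.0 kcal/mol at B3LYP-D3(BJ)/def2-SVP: this step's barrier moves by -0.9 kcal/mol between the two. Eight of ten of the 119 steps of its class computed alike show a move between -1.0 kcal/mol and +0.4 kcal/mol, with a median of -0.1 kcal/mol: this step lies inside that span. A small median move, -0.1 kcal/mol: the allowance is what to mind; for a next step of this class computed alike, add the class's median to its barrier at B3LYP/def2-SVP and allow 0.9 kcal/mol either way for the barrier at B3LYP-D3(BJ)/def2-SVP: in the class itself that held for eight of ten or more of the steps. With nothing added this step's barrier at B3LYP/def2-SVP lies 0.9 kcal/mol from the one at B3LYP-D3(BJ)/def2-SVP; the class's median brings it to 86.8 kcal/mol, which is 0.8 kcal/mol off: within the allowance. This step is itself among the 119 steps counted.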